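On the board we have a boron and a nitrogen side by side, and we begin with what each one carries. We write the step out in full: `COC(OC)[B@@H-:5](C)[N+:7](C)=[CH2:2]>>COC(OC)[B:5](C)[N:7](C)[CH3:2]`. Boron B5 bears H5, a methyl group and a dimethoxymethyl group, along with a formal negative charge. N7 bears a methyl group and a formal positive charge, and a double bond joins it to the methylene carbon C2. B5 and N7 are bonded to each other.

Now we read the right-hand side. The former H5 stands on C2. H5-C2 forms, B5-H5 breaks, and C2-N7 drops to a single bond. C2 has become a methyl group, and both formal charges are gone.

As drawn, from left to right, this step is a hydride shift from boron to carbon in the Lewis adduct of a borane and an imine. The step starts from the Lewis adduct of the borane and the imine, and the B-N bond stays; the saddle point and the path are computed here for that adduct alone, in the gas phase.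

The saddle point and the minima on both sides are optimised at B3LYP-D3(BJ)/def2-SVP, and every other level we use is a single point on those structures. How high is the barrier for H5 to pass from B5 to C2? And how far does that number differ from one level to the next? We take the setting, unless another is named: electronic energy, B3LYP-D3(BJ)/def2-SVP, the gas phase, with a barrier measured from the reactant at its lowest located minimum.

Taking the basis set alone first, going from B3LYP-D3(BJ)/def2-SVP to B3LYP-D3(BJ)/6-31G(d)//B3LYP-D3(BJ)/def2-SVP, in electronic energy in the gas phase, moves the barrier, counted from the reactant at its lowest located minimum, by 0.1 kcal/mol: the two values count as about the same. Now we swap functional and basis set both, and going from B3LYP-D3(BJ)/def2-SVP to M06-2X/6-31G(d)//B3LYP-D3(BJ)/def2-SVP, in electronic energy in the gas phase, moves the barrier, counted from the reactant at its lowest located minimum, by 0.6 kcal/mol: the two values count as about the same. With one further swap of both, going from B3LYP-D3(BJ)/def2-SVP to ωB97X-D/def2-TZVP//B3LYP-D3(BJ)/def2-SVP, in electronic energy in the gas phase, moves the barrier, counted from the reactant at its lowest located minimum, by 0.8 kcal/mol: the two values count as about the same.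

For the barriers themselves, keeping the structures of the saddle point and of the minima on both sides as B3LYP-D3(BJ)/def2-SVP gave them, the barrier in electronic energy above the reactant at its lowest located minimum in the gas phase is 32.1 kcal/mol at B3LYP-D3(BJ)/def2-SVP, 32.0 kcal/mol at B3LYP-D3(BJ)/6-31G(d), 31.5 kcal/mol at M06-2X/6-31G(d) and 31.3 kcal/mol at ωB97X-D/def2-TZVP.

Where does the product lie relative to the reactant? The calculation gives a reaction energy that comes to -27.3 kcal/mol between the reactant and the product, each at its lowest located minimum, in electronic energy at B3LYP-D3(BJ)/def2-SVP in the gas phase. Next comes a reaction energy that comes to -27.1 kcal/mol between the reactant and the product, each at its lowest located minimum, in electronic energy at B3LYP-D3(BJ)/6-31G(d)//B3LYP-D3(BJ)/def2-SVP in the gas phase. Then we have a reaction energy that comes to -28.0 kcal/mol between the reactant and the product, each at its lowest located minimum, in electronic energy at M06-2X/6-31G(d)//B3LYP-D3(BJ)/def2-SVP in the gas phase. The final single point gives a reaction energy that comes to -28.5 kcal/mol between the reactant and the product, each at its lowest located minimum, in electronic energy at ωB97X-D/def2-TZVP//B3LYP-D3(BJ)/def2-SVP in the gas phase.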